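`O[CH:5]=[O:9].[H]/[N:3]=[N:8]/N`

Let us start with the bonds. N3-C5 forms and N8-O9 forms, and these two new bonds join `O[CH:5]=[O:9]` to `[H]/[N:3]=[N:8]/N`. C5-O9 drops to a single bond, and N8-N3 drops to a single bond as well. What comes out is `N[N:8]1[O:9][CH:5](O)[NH:3]1`, a ring of four atoms as drawn: N8, O9, C5 and N3. C5 keeps its hydroxyl group and its hydrogen, N3 keeps its hydrogen, and N8 keeps the amino group it had in the starting molecule.

At the saddle point the reacting atoms form a ring of four atoms. The saddle point and the minima on both sides of it are optimised at B3LYP-D3(BJ)/def2-SVP in the gas phase, and every other level we write up is a single point on those geometries.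

So here is what we want on the board. How high is the barrier at the level of the geometries? What does each of the other levels give for it? And how many kilocalories lie between one level's value and another's for this one saddle point?

Our convention for the energies is this: what follows is electronic energy at B3LYP-D3(BJ)/def2-SVP in the gas phase wherever nothing else is named, with each barrier counted from the separated molecules.

Now the barriers, one level after another. At the geometry's own level the calculation finds a 58.0 kcal/mol barrier in electronic energy above the separated molecules at B3LYP-D3(BJ)/def2-SVP in the gas phase. With the dispersion term left off we write down a 61.5 kcal/mol barrier in electronic energy above the separated molecules at B3LYP/def2-SVP//B3LYP-D3(BJ)/def2-SVP in the gas phase. The third entry on the board is a 60.6 kcal/mol barrier in electronic energy above the separated molecules at ωB97M-V/def2-TZVP//B3LYP-D3(BJ)/def2-SVP in the gas phase.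

Then the differences, in the same order. For the dispersion term, at B3LYP-D3(BJ)/def2-SVP, in electronic energy, the D3(BJ) dispersion term lowers the barrier, counted from the separated molecules, by 3.5 kcal/mol. For the last level, set against B3LYP-D3(BJ)/def2-SVP, ωB97M-V/def2-TZVP//B3LYP-D3(BJ)/def2-SVP raises the barrier, counted from the separated molecules, by 2.6 kcal/mol, both in electronic energy in the gas phase.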